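In `O=[C:8]1[CH2:1][CH:6]=[C:2]1c1cccnc1>>O=[C:8]=[C:2](c1cccnc1)[CH:6]=[CH2:1]` the bond to be broken is C8-C1, and the bonds to be made double are C8-C2 and C6-C1. As drawn, from left to right, this step is an electrocyclic ring opening of a cyclobutenone to a vinylketene. The reactant is a four-membered carbocycle made up of C8, C1, C6 and C2. C8 is the carbonyl carbon, double-bonded to oxygen and joined to C1 and C2. C1 is a methylene carbon linking C8 to C6. C6 carries one hydrogen. C2 carries no hydrogen; its substituent is a pyridine ring, bonded through the carbon beta to the ring nitrogen. C2-C6, the double bond of the reactant, drops to a single bond. The product is an open chain. Its ketene unit has C8 as the central carbon, double-bonded to both oxygen and C2. Its vinyl group consists of C6, with one hydrogen, and C1, now a methylene end. In the product, C2 is the ketene carbon that bears both the pyridine ring and the vinyl group. As its zero a barrier has the reactant at its lowest located minimum; nothing was optimised in a solvent model: the gas-phase geometries are kept, and the energy in such a model is computed on them as they are; one level serves throughout, B3LYP-D3(BJ)/def2-SVP, and the energies are electronic. For this step a barrier of 26.4 kcal/mol in the gas phase stands beside one of 26.9 kcal/mol in a conductor-like polarizable continuum model of toluene; that makes a shift of +0.5 kcal/mol. Among the steps counted for the class, 919 in all, the median of the shifts is +0.8 kcal/mol, and +0.3 kcal/mol to +1.1 kcal/mol is the span of eight in ten; this step, itself counted, lies within that span. When a further step of the class is taken up, the estimate of the barrier in the conductor-like model of toluene is the value in the gas phase plus 0.8 kcal/mol; the margin that goes with the estimate is 0.5 kcal/mol, the span's greatest distance from the median; no error of a continuum model is in that margin, only the spread of the shift; at 0.5 kcal/mol the margin is over half of the median's 0.8 kcal/mol: the rule says which way the barrier shifts rather than how far. This step's barrier by the rule is 26.4 kcal/mol plus 0.8 kcal/mol, which is 27.2 kcal/mol; the barrier computed in the conductor-like model of toluene is 26.9 kcal/mol; the gap, 0.3 kcal/mol, lies inside the margin; with nothing added the gap would be 0.5 kcal/mol.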